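Look at the step as drawn, `Clc1ccc([N:6]=[N+:2]=[N-:1])cc1.O=C(C(F)(F)F)[CH:8]=[CH2:3]>>O=C(C(F)(F)F)[C@H:8]1[N:1]=[N:2][N:6](c2ccc(Cl)cc2)[CH2:3]1`, and begin with what sits on the reacting atoms. The azide is a chain of three nitrogens. N6 carries the para-chlorophenyl ring, N2 in the middle has the formal positive charge, and N1 at the free end has the formal negative charge. On the alkene, C8 carries a carbonyl group whose other side is a trifluoromethyl group, and C3 is a methylene end.

The step drawn here, read from left to right, is a 1,3-dipolar cycloaddition of an azide to an alkene.

Now read across the arrow. Two bonds form, N6-C3 and N1-C8. C3-C8 drops to a single bond, and N6-N2 drops to a single bond. On the right-hand side you find N1 and N2 joined by a double bond, with N6 still carrying the para-chlorophenyl ring and C8 still carrying its carbonyl group. The product as drawn holds a ring of five atoms, three nitrogens and two carbons. You can read all of that off the drawing. What the drawing leaves open is the height of the barrier and its place on the path, and for those you need the calculation.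

Unless something else is named, an energy here is an electronic energy at B3LYP-D3(BJ)/def2-SVP in the gas phase and a barrier is counted from the complex of the two partners. Bond orders are Wiberg bond orders in the IAO basis. The path has a single stage.

Follow the path now, with your eye on the pairs N6 and C3, N1 and C8: at 3% of the stretch of the path in which the bonds change, the electronic energy at B3LYP-D3(BJ)/def2-SVP in the gas phase is 6.8 kcal/mol above the complex of the two partners, with N6-C3 at 2.47 Å (bond order 0.08), N1-C8 at 2.76 Å (0.04).

Where does the transition state lie? The transition state comes at 46% of the stretch of the path in which the bonds change.

How high is the top of the path, then? It carries a 15.9 kcal/mol barrier in electronic energy above the complex of the two partners at B3LYP-D3(BJ)/def2-SVP in the gas phase, and beside that stands a 19.2 kcal/mol barrier in electronic energy above the complex of the two partners at ωB97M-V/def2-TZVP//B3LYP-D3(BJ)/def2-SVP in the gas phase.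

What kind of transition state is that? Judged by how far the bond changes have come at the transition state, 37% on average (under 40% early, over 60% late), the transition state is early; the per cent of the stretch says where it lies on the way, which is another measure.

In its shape, the reacting atoms form a ring of five atoms, and the arrangement is s-cis: the carbonyl group on C8 has its oxygen on the same side of its bond to C8 as the double bond C3-C8.

Now return to the same two pairs, N6 with C3 and N1 with C8: at 76% of the stretch of the path in which the bonds change, the electronic energy at B3LYP-D3(BJ)/def2-SVP in the gas phase is 3.4 kcal/mol above the complex of the two partners, with N6-C3 at 1.62 Å (bond order 0.83), N1-C8 at 1.96 Å (0.64).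

The path goes on beyond the point at 76% of that stretch: the energy there is still 21.0 kcal/mol above the minimum at the product end of the path. The step as a whole has a reaction energy of -17.6 kcal/mol in electronic energy between the minima at the two ends of the path at B3LYP-D3(BJ)/def2-SVP in the gas phase.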